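Can you walk me through what happens to the bonds when these two molecules react?

Gladly. Let us begin at the reactant end of the path, with the two partners as drawn: `C[N+:2](=[CH2:5])[N-:1]C(=O)C(F)(F)F.COC(OC)[C:6]#[CH:9]>>COC(OC)[C:6]1=[CH:9][CH2:5][N:2](C)[N:1]1C(=O)C(F)(F)F`. The step drawn here, read from left to right, is a 1,3-dipolar cycloaddition of an azomethine imine to an alkyne.

Take the left partner, `[CH2:5]=[N+:2](C)[N-:1]C(=O)C(F)(F)F`, atom by atom. N2 carries the positive charge, a methyl group and a double bond to the methylene carbon C5. Its neighbour N1 carries the negative charge and the trifluoroacetyl group. In the second partner, `[CH:9]#[C:6]C(OC)OC`, C6 and C9 share a triple bond. C9 is the terminal carbon with its hydrogen, and C6 carries the carbon that holds two methoxy groups.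

Now read across the arrow. Two bonds form: C5-C9 and N1-C6. The chain N1, N2, C5 runs through three atoms, and its two outer atoms, N1 and C5, are the ones that gain new bonds. C6 and C9 are their partners. C5-N2 drops to a single bond, and C9-C6 is drawn as a double bond on the right. The molecule on the right holds a five-membered ring.

The drawing tells us which bonds change. The path tells us where the energy goes and in what sequence the atoms join. Two conventions come next, for the numbers. Unless something else is named, barriers are counted from the complex of the two partners and given in electronic energy, in the gas phase, at B3LYP-D3(BJ)/def2-SVP. Bond orders are Wiberg bond orders in the IAO basis.

Put your finger on two atom pairs, C5 with C9 and N1 with C6: 2% into the stretch of the path in which the bonds change, the electronic energy at B3LYP-D3(BJ)/def2-SVP in the gas phase stands at 9.5 kcal/mol above the complex of the two partners; C5-C9 is 2.58 Å long (bond order 0.07), N1-C6 is 2.73 Å long (0.04).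

Where does the transition state lie? The transition state is reached at 24% of the stretch of the path in which the bonds change.

How high is it? The calculation gives a 16.2 kcal/mol barrier at B3LYP-D3(BJ)/def2-SVP in the gas phase, in electronic energy, above the complex of the two partners. Beside that stands an 18.8 kcal/mol barrier at ωB97M-V/def2-TZVP//B3LYP-D3(BJ)/def2-SVP in the gas phase, in electronic energy, above the complex of the two partners.

Is this transition state early or late? Early or late is judged here by the bond orders: on average the two forming bonds have come 28% of their way at the transition state (early under 40%, late over 60%), which makes it early; the place on the way, in per cent of the stretch, is a second measure.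

Which of the two new bonds has come further at the transition state? At the transition state, C5-C9 is further along than N1-C6.

And do the two bonds change together or one after the other? Along the path C5-C9 changes before N1-C6. In the calculation, C5-C9 is half changed at 28% of the stretch of the path in which the bonds change, and N1-C6 is half changed at 50% of that stretch. Along the path the bonds change in one stage.

Now look again at C5-C9 and N1-C6: 99% into the stretch of the path in which the bonds change, the electronic energy at B3LYP-D3(BJ)/def2-SVP in the gas phase stands at 33.7 kcal/mol below the complex of the two partners; C5-C9 is 1.52 Å long (bond order 1.01), N1-C6 is 1.48 Å long (0.95). The path goes on beyond the point at 99% of that stretch: the energy there is still 13.6 kcal/mol above the minimum at the product end of the path. The step as a whole comes with a reaction energy of -47.3 kcal/mol at B3LYP-D3(BJ)/def2-SVP in the gas phase, in electronic energy, between the minima at the two ends of the path.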